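The case is `c1ccccc1-c1c(c2c(nccc2)n1C)/C=[C:4](/[C:5]([N:7]1[CH2:6]c2cc(c(cc2C[CH2:1]1)OC)OC)=[O:2])[C:3]#N`. From the two methoxy groups on the benzene ring, the drawing passes into the fused saturated ring, where N7 is bonded to the benzylic C6 and to C1, and C1 leads through a further methylene back to the benzene ring. N7 also carries the carbonyl carbon C5, which bears O2 and is bonded to C4. C4 holds the nitrile carbon C3 and an alkene, and the alkene runs to a fused pyrrole and pyridine unit with phenyl and methyl groups. What happens here is a turn about the bond from carbon to nitrogen of a tertiary amide. The axis is C5-N7, and the two ring carbons on N7 swing past O2 as it turns. OrbMol v2 (a neural network potential) gave both geometries and energies.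

The forecaster worked with the drawing, the kind of step and a note on the starting form before it, and with no number. It took the lone pair of N7 as giving the axis partial double character, and judged that the electron-poor C4 would make the carbonyl a stronger acceptor and lift the barrier a little. Against this it set the bulk of C4, whose crowding against the ring methylenes would strain the start more than the saddle point. It let these effects roughly cancel, leaving a barrier a little under that of a simple dialkyl amide. At the saddle point it pictured N7 pyramidalising and its lone pair leaving conjugation, with the axis stretching almost to a single bond. It saw the two rotamers as differing only in which ring methylene faced O2, and as both carbons were tied into the same ring, it placed the end only a shade above the start.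

Barriers count from the starting minimum, as gas-phase electronic energy, unless said otherwise. The computation returns a climb of 14.5 kcal/mol in electronic energy to the saddle point and a barrier of 14.5 kcal/mol in free energy (298 K, one atmosphere, low modes after Grimme). A single initial conformer stands behind the barrier. The forecast of 14.5 kcal/mol for the barrier in electronic energy met the computed value. The finish faces a barrier of 18.5 kcal/mol in electronic energy for the way back. The step ends 4.0 kcal/mol below its start in electronic energy. In free energy at 298 K, end minus start is -3.3 kcal/mol. The guess of 0.2 kcal/mol for the end minus the start in electronic energy lay 4.2 kcal/mol too high. OrbMol v2 approximates ωB97M-V with def2-TZVPD. At the top C5-N7 measures 1.43 Å; it is 1.36 Å at the outset and 1.36 Å at the finish. The guess for the axis at the saddle point, 1.44 Å, ended up 0.01 Å too long. At the outset the total of the bond angles around N7 is 355°, at the top about 340°, at the finish 357°. Only one of the two paths over the top was followed. C5-O2 moves from 1.22 Å through 1.21 Å at the top to 1.22 Å. The dihedral angle O2-C5-N7-C6 is about 0° at the outset, 66° at the top and about 155° at the finish. The torsion O2-C5-N7-C1 reads -62° at the top, against about -155° at the outset and about 0° at the finish. The side of O2 is held by C6 at the outset and by C1 at the finish. At the top C6 and C1 straddle the carbonyl plane and lean toward O2. A turn about C5-C4 comes with the motion. At the outset the tilt about C5-C4, counted from flat, is about 40°, at the top about 0°, at the finish about 35°.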